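`Fc1ccccc1[C:1]#[N+:9][S-:3].CO[C:2]#[C:8]C>>CO[c:2]1[c:1](-c2ccccc2F)[n:9][s:3][c:8]1C`

`Fc1c(F)c(F)c([C:1]#[N+:9][S-:3])c(F)c1F.CO[C:2]#[C:8]C>>CO[c:2]1[c:1](-c2c(F)c(F)c(F)c(F)c2F)[n:9][s:3][c:8]1C`

The two reactions drawn here belong to one class: read from left to right, each is a 1,3-dipolar cycloaddition of a nitrile sulfide to an alkyne.

The single change between the two structures is the aryl group on C1. The 2-fluorophenyl member carries one fluorine on that ring, on a carbon adjacent to the ring carbon bonded to C1; the pentafluorophenyl member carries fluorine on all five remaining ring positions, with no ring hydrogen left. The aryl group stands directly on C1, an atom that gains a bond, and the fluorines lie further off, on ring carbons with no bond to any reacting atom. In each member the aryl-bearing reactant is a nitrile sulfide, an open chain of C1, N9 and S3 with a triple bond between C1 and N9, a formal positive charge on N9 and a formal negative charge on S3. The partner, the same molecule in both members, is an alkyne with a methoxy group on C2 and a methyl group on C8, these two carbons being joined by a triple bond. In both reactions two bonds form, C1-C2 and S3-C8, and no bond breaks as drawn. The C1-N9 and C2-C8 triple bonds become bonds of a ring, and N9 and S3 stay bonded to each other. Each product is an isothiazole, a five-membered ring of C1, C2, C8, S3 and N9, with the aryl group on C1, the methoxy group on C2 and the methyl group on C8.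

One set of geometries, from B3LYP-D3(BJ)/def2-SVP, serves both levels; two barriers that lie 1.0 kcal/mol or less apart count as too close to call; the numbers compared are electronic energies in the gas phase; the zero of both barriers is the separated molecules.

The 2-fluorophenyl member's barrier stands at 9.6 kcal/mol and the pentafluorophenyl member's at 7.5 kcal/mol at B3LYP-D3(BJ)/def2-SVP; the pentafluorophenyl member's is the lower by 2.1 kcal/mol.

At B3LYP-D3(BJ)/def2-TZVP, the 2-fluorophenyl member has a barrier of 12.4 kcal/mol and the pentafluorophenyl member one of 10.5 kcal/mol: the two lie 1.9 kcal/mol apart, and the pentafluorophenyl member has the lower barrier.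

With the change of level the 2-fluorophenyl member's barrier moves by +2.8 kcal/mol and the pentafluorophenyl member's by +3.0 kcal/mol; with its sign, as the pentafluorophenyl member's barrier less the 2-fluorophenyl member's, the gap reads -2.1 kcal/mol and then -1.9 kcal/mol: a move of 0.2 kcal/mol.

Among 312 counted pairs that 247 reactions of the class form, the same change of level moves a barrier by 2.2 kcal/mol in the median and a pair's gap by 0.2 kcal/mol, sizes without sign; eight of ten gaps move by 0.6 kcal/mol or less; of the 99 pairs whose gap is called at B3LYP-D3(BJ)/def2-SVP, the order is kept at B3LYP-D3(BJ)/def2-TZVP by 81, turned round by none and too close to call for 18; this pair is among those counted.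

As for a further pair of this class, carry the gap over from B3LYP-D3(BJ)/def2-SVP to B3LYP-D3(BJ)/def2-TZVP unchanged and allow 0.6 kcal/mol, which covers eight cases of ten; against a gap's 0.2 kcal/mol, a barrier's own median move is 2.2 kcal/mol: twice as much or more; the 0.6 kcal/mol comes from the spread of the gaps' moves and holds nothing of the error of either level.

This pair's gap moves by 0.2 kcal/mol, within the 0.6 kcal/mol that eight of ten keep; the pentafluorophenyl member has the lower barrier at B3LYP-D3(BJ)/def2-SVP and at B3LYP-D3(BJ)/def2-TZVP alike: the order holds.

How often such an estimate holds was counted on some computed cases of the class; for further cases it may hold less often.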